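`C[C:9](=[O:3])/[CH:8]=[CH:1]/C(F)(F)F.C[C:6](c1ccco1)=[CH2:7]`

Six atoms make up the ring in which the bonds change, O3, C9, C8, C1, C7 and C6, and they stand labelled in the reaction as drawn: `C[C:9](=[O:3])/[CH:8]=[CH:1]/C(F)(F)F.C[C:6](c1ccco1)=[CH2:7]>>C[C:9]1=[CH:8][C@@H:1](C(F)(F)F)[CH2:7][C@:6](C)(c2ccco2)[O:3]1`. The step drawn here, read from left to right, is a hetero-Diels-Alder reaction of a heterodiene with an alkene.

The heterodiene is `C[C:9](=[O:3])/[CH:8]=[CH:1]/C(F)(F)F`, a methyl ketone. O3 is its carbonyl oxygen, on C9, and the carbon-carbon double bond joins C8, next to the carbonyl carbon, to C1, which carries a trifluoromethyl group. The alkene is `[CH2:7]=[C:6](C)c1ccco1`. C7 is its methylene end, and C6, its other end, carries a methyl group and a furan ring, attached through the ring carbon next to the furan oxygen. On the product side stands one molecule, `C[C:9]1=[CH:8][C@@H:1](C(F)(F)F)[CH2:7][C@:6](C)(c2ccco2)[O:3]1`, a dihydropyran with O3 as its ring oxygen.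

Two bonds are new on the product side. C1-C7 forms between the carbon with the trifluoromethyl group and the methylene end of the alkene. O3-C6 forms between the carbonyl oxygen and the alkene carbon with the furan ring, and this bond closes the ring. No bond breaks outright. C9-O3 drops to a single bond, C1-C8 drops to a single bond, and C7-C6 drops to a single bond. C8-C9 rises to a double bond. C1 and C6 are stereocentres in the product, each drawn with a defined configuration; C6 carries no hydrogen on either side.

Geometries, harmonic frequencies and energies are all computed at B3LYP-D3(BJ)/def2-SVP in the gas phase; in this class two molecules become one; each reaction energy is the difference between the separate, relaxed molecules of the two sides: what the product side has, less what the reactant side has. This step's reaction energy is -32.5 kcal/mol in electronic energy and -27.9 kcal/mol with zero-point energy: a correction of +4.6 kcal/mol. Joining two molecules into one turns part of their free motion into vibrations; each vibration holds zero-point energy even at absolute zero, and the product side carries more of that energy. Over 22,029 computed steps of every class in which two molecules become one (up to 28 non-hydrogen atoms), the median correction is +4.5 kcal/mol, four in five from +3.4 kcal/mol to +5.6 kcal/mol; for a similar step of a class not counted here: add 4.5 kcal/mol to its electronic reaction energy; margin 1.1 kcal/mol. That margin comes from the classes counted, most of them cycloadditions, and holds less often outside them. In this one class 174 steps are counted: median correction +5.3 kcal/mol, four fifths of them between +4.9 kcal/mol and +6.0 kcal/mol; this step lies under that range. The reaction energy with zero-point energy of a further step of this class is estimated by its electronic reaction energy plus 5.3 kcal/mol, the margin being 0.7 kcal/mol, that range's farthest reach from its median; both margins are on the correction between the two kinds of energy, neither on the level's own error. Worked on this step, the rule by the count of molecules gives -28.0 kcal/mol; computed: -27.9 kcal/mol; 0.1 kcal/mol apart, inside the count's margin of 1.1 kcal/mol. The class's rule on this step: -32.5 kcal/mol plus 5.3 kcal/mol gives -27.2 kcal/mol, 0.7 kcal/mol from the computed -27.9 kcal/mol, inside the class's margin of 0.7 kcal/mol; the nearer estimate is the coarser one; since the class's margin is the longer side of the class's range, a step beyond the end nearer the median can still lie inside that margin.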